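Each molecule here holds a ring with heteroatoms and a benzene ring with halogens on it, and a single bond runs between them, ring atom to ring atom. That bond is the axis to watch while you read each drawing. The step, each time, is the passage of two joined aromatic rings through a common plane. Let me say where the numbers come from before we start on the structures. Behind the structures and energies stands OrbMol v2 (a neural network potential). As you read, pair off the atoms on either side of the axis, for those pairs meet at the top of the climb.

Start with `O=c1c(-n2cccn2)n[c:3]([Cl:4])[c:7](-[c:1]2[c:5](F)cc(F)c[c:8]2[F:6])[n:2]1-c1ccc(Cl)cc1`, molecule A. Its central ring is a pyrazinone, with the carbonyl carbon bonded to N2 and a pyrazole ring attached through nitrogen on the next carbon along. The bond C7-C1 leads from that ring to the benzene ring, whose carbon opposite C1 also holds a halogen. Next to the axis of molecule A, C5 bears a fluorine, C8 bears a fluorine, C3 bears a chlorine and N2 bears an aryl ring. The ring on N2 is a benzene ring with chlorine at its far end. At the transition state C3 of molecule A faces C8 and N2 faces C5. In the form it leaves the twist about C7-C1 of molecule A is about 75°, at the transition state 3°, in the form it reaches about 75°. Where C3 of molecule A passes C8, Cl4···F6 closes to 2.63 Å at the saddle.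

Turn now to `FC(F)(F)Oc1cc[c:14](-[n:11]2c(Cl)n[c:15](Cl)[c:9]2-[c:12]2[c:10]([F:16])ccc[c:13]2F)cc1`, molecule B. Here an imidazole ring is joined to a benzene ring through C12-C9. Of the four atoms beside the axis of molecule B, C13 bears a fluorine, C10 bears a fluorine, N11 bears an aryl ring and C15 bears a chlorine. A second chlorine sits on the carbon between the ring nitrogens, and the ring on N11 is a benzene ring with a trifluoromethoxy group opposite C14. At the transition state C10 of molecule B faces N11 and C13 faces C15. At the transition state the angle between the two ring planes of molecule B comes to 6°; it is about 60° in the form it leaves and about 60° in the form it reaches. On the edge where C10 of molecule B faces N11, the closest contact at the saddle point is F16···C14 at 2.46 Å. N11-C14 of molecule B turns as well on the way.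

Last comes `CCOCCOC(=O)C(=O)Nc1n[c:20](-[c:22]2c(C)o[n:23][c:18]2-[c:24]2[c:17]([Cl:19])ccc[c:21]2F)cs1`, molecule C. Its central ring is an isoxazole, with the ring oxygen bonded to N23 and to a carbon holding a methyl group, and C18-C24 ties it to the benzene ring. Of the four atoms beside the axis of molecule C, C22 bears an aryl ring, N23 is bare, C21 bears a fluorine and C17 bears a chlorine. The ring on C22 is a thiazole attached through C20, and its carbon between sulfur and nitrogen holds an amide nitrogen, from which an oxalyl chain runs out to an ethoxyethyl ester. At the saddle point C22 of molecule C faces C17 and N23 faces C21. The angle between the two ring planes of molecule C goes from about 70° in the form it leaves to 1° at the saddle point and to about 65° in the form it reaches. On the edge where C22 of molecule C faces C17, the closest contact at the transition state is C20···Cl19 at 2.90 Å. A turn about C20-C22 of molecule C comes with the motion.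

With the drawings read, take your question: how do the barriers rank? Values are gas-phase electronic energy, counted from the starting minimum. The calculation places a saddle point 32.3 kcal/mol above the start for molecule A and finds a barrier of 22.1 kcal/mol for molecule B. The last entry is a climb of 15.9 kcal/mol to the saddle point for molecule C. Each barrier comes from one starting conformer only. The end minus the start of molecule A comes to 0.1 kcal/mol, and the two count as level. End minus start of molecule B comes to 0.1 kcal/mol, and the two count as level. A single transition state was computed in each molecule, and more may exist. The end of molecule C lies at 0.4 kcal/mol against the start, which counts as level. The potential was trained to match ωB97M-V with def2-TZVPD. Now the answer you came for. From the lowest barrier to the highest the order is molecule C, molecule B, molecule A. Keep one thing beside that order as you compare the drawings. These are different molecules, so a gap in barrier need not come from the axis alone.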